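`C[n:3]1[n:8][n:5][c:9](-c2ccccc2OC(F)(F)F)[n:2]1`

C9-N5 and N3-N8 are the two bonds to break in `C[n:3]1[n:8][n:5][c:9](-c2ccccc2OC(F)(F)F)[n:2]1>>C[N-:3][N+:2]#[C:9]c1ccccc1OC(F)(F)F.[N:8]#[N:5]`. As drawn, from left to right, this step is a loss of dinitrogen from a 2-substituted tetrazole to a nitrile imine. The reactant is a neutral five-membered ring of four nitrogens and one carbon, with the atoms in the order N3, N8, N5, C9, N2 and back to N3. N3 carries a methyl group. C9 carries the aryl group, a benzene ring with a trifluoromethoxy group on the ring carbon next to the one bonded to C9. The drawing shows no new bond between atoms that start apart. Cutting C9-N5 and N3-N8 splits the ring into two fragments. One fragment is the pair N8 and N5, neighbours in the ring, and this pair is the dinitrogen molecule, with N8-N5 drawn as a triple bond. The other fragment is the open chain N3-N2-C9, with the methyl group at one end and the aryl group at the other. In this nitrile imine, C9-N2 is drawn as a triple bond and a single bond joins N3 to N2. N2 bears a formal positive charge and N3 a formal negative charge, and the two charges cancel across the neutral molecule. Every barrier is taken from the reactant at its lowest located minimum; the structures are the gas-phase ones throughout, and a solvent model is laid on them in single-point calculations; all barriers rest on electronic energies from B3LYP-D3(BJ)/def2-SVP. This step's barrier is 46.2 kcal/mol in a conductor-like polarizable continuum model of acetonitrile and 47.4 kcal/mol in the SMD (solvation model based on density) continuum model of acetonitrile: the change of model shifts the barrier by +1.2 kcal/mol. Among the steps counted for the class, 274 in all, the shifts centre on a median of +1.1 kcal/mol, with eight of ten inside +0.7 kcal/mol to +1.3 kcal/mol; this step, itself counted, lies within that span. Where a further step of this class comes in, the barrier in the conductor-like model of acetonitrile plus 1.1 kcal/mol serves as the estimate of the one in the SMD model of acetonitrile, plus or minus 0.4 kcal/mol (so far does the span reach from its median); the margin tells how well the one model's barrier can stand in for the other's, nothing on either model's accuracy. On the present step 46.2 kcal/mol plus 1.1 kcal/mol comes out at 47.3 kcal/mol; computed in the SMD model of acetonitrile, the barrier is 47.4 kcal/mol; the two lie 0.1 kcal/mol apart, inside the margin; with nothing added the gap would be 1.2 kcal/mol.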